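`C[N+:1](=[CH2:4])[N-:9]C(=O)c1ccccc1.C[C:2]#[CH:5]>>C[N:1]1[CH2:4][CH:5]=[C:2](C)[N:9]1C(=O)c1ccccc1`

`C[N+:1](=[CH2:4])[N-:9]C(=O)c1ccccc1.CO[C:2]#[CH:5]>>CO[C:2]1=[CH:5][CH2:4][N:1](C)[N:9]1C(=O)c1ccccc1`

Taken from left to right as drawn, each of the two reactions is a 1,3-dipolar cycloaddition of an azomethine imine to an alkyne.

The single change between the two structures is the group on C2: the methyl member carries a methyl group there, and the methoxy member a methoxy group, bound to C2 through its oxygen atom. On the left-hand side of each reaction stand two separate molecules. One is the azomethine imine, a chain of three atoms: C4, a methylene carbon, is double-bonded to N1, which bears a methyl group and a formal positive charge, and N1 is bonded to N9, which bears a benzoyl group and a formal negative charge. The other is the alkyne, with the triple bond C5-C2 and a hydrogen atom on C5. On the right-hand side of each reaction stands one molecule without formal charges, built on a five-membered ring of N1, C4, C5, C2 and N9. Two bonds form, the same in both members: C4-C5 and N9-C2. C4-N1 drops to a single bond, and C5-C2 from a triple to a double bond; none of these bonds is lost. The changed group sits on an atom whose bonds change, on each side. On the left-hand side it stands on the alkyne carbon C2; on the right-hand side it stands on the ring carbon C2, which holds the new bond to N9 and the double bond to C5.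

The reaction energies compared are electronic ones, for the gas phase; structures are not part of the comparison: reactants and products are those optimised at B3LYP-D3(BJ)/def2-SVP for both levels; a reaction energy is, for both members, the difference between the separate, relaxed molecules of the two sides, left-hand side subtracted from right-hand side; lower means more negative or less positive, and a lower member is named only where the two differ by more than 1.0 kcal/mol.

For the reaction energy at B3LYP/def2-SVP the calculation returns -51.4 kcal/mol for the methyl member and -57.3 kcal/mol for the methoxy member; the difference comes to 5.9 kcal/mol, and the lower value belongs to the methoxy member.

Taken at B3LYP-D3(BJ)/def2-SVP, the reaction energy is -60.0 kcal/mol in the methyl member's case and -65.9 kcal/mol in the methoxy member's; the two differ by 5.9 kcal/mol, with the methoxy member the lower.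

Subtracting the methyl member's reaction energy from the methoxy member's gives the energy of a formal exchange: the methoxy member's reaction forwards, the methyl member's backwards.

Putting B3LYP-D3(BJ)/def2-SVP in place of B3LYP/def2-SVP shifts the methyl member's reaction energy by -8.6 kcal/mol and the methoxy member's by -8.6 kcal/mol; the difference is -5.9 kcal/mol both times: unchanged to the tenth.

The count for this class covers 263 pairs built from 257 reactions: a reaction energy shifts by 7.6 kcal/mol in the median, a difference by 0.6 kcal/mol (sizes only); eight in ten differences change by 0.9 kcal/mol at most; of 214 pairs with a lower member at B3LYP/def2-SVP, that member is still the lower at B3LYP-D3(BJ)/def2-SVP in 193, the other one in none, and the call is too close in 21; this pair is one of the pairs counted for the class.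

In the case of one more pair from this class, the difference at B3LYP-D3(BJ)/def2-SVP can be put equal to the one at B3LYP/def2-SVP, a rule that is off by 0.9 kcal/mol or less eight times out of ten; the lower member stays the lower in 193 of 214 pairs that can be ranked; a difference changes by 0.6 kcal/mol in the median, a reaction energy on its own shifts by 7.6 kcal/mol: at least twice as much; the 0.9 kcal/mol reflects how the differences scatter, not how accurate either level is.

The rule holds exactly here: the difference is the same to the tenth at both settings; the methoxy member stays the lower member, at B3LYP/def2-SVP and at B3LYP-D3(BJ)/def2-SVP.

How often such an estimate holds was counted on some computed cases of the class; for further cases it may hold less often.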